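Let me start with what is drawn. The diene is `Br[C:9]([CH:7]=[CH2:1])=[CH2:5]`. Bromine stands on C9, an inner carbon of the diene. C9 is bonded to the methylene end C5 and to C7, and C7 is bonded to the methylene end C1. The alkene is `O=C/[CH:6]=[CH:2]/Cl`. The aldehyde group stands on C6. Chlorine stands on C2. So the two alkene carbons carry different groups, and the two diene ends have different neighbours.

Each diene end must find one alkene carbon. I see two pairings. In the meta pairing, C1-C2 forms and C5-C6 forms, and both meta paths have the product drawn as `O=C[C@@H:6]1[CH2:5][C:9](Br)=[CH:7][CH2:1][C@H:2]1Cl`. In the para pairing, C1-C6 forms and C5-C2 forms, giving `O=C[C@@H:6]1[CH2:1][CH:7]=[C:9](Br)[CH2:5][C@H:2]1Cl` on the exo path and `O=C[C@H:6]1[CH2:1][CH:7]=[C:9](Br)[CH2:5][C@@H:2]1Cl` on the endo path. These two drawings are mirror images, and each path gives both enantiomers. Either way two bonds form, and the product ring has six carbons. The old framework changes in the same way in each pairing. C7-C9 rises to a double bond. C1-C7, C9-C5 and C2-C6 each drop to a single bond.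

Each pairing also goes by two names, endo and exo. That gives me four paths: endo meta, exo para, endo para and exo meta. At each transition state the reacting atoms form a ring of six atoms, and the aldehyde's carbonyl group is s-cis to the reacting C2-C6 double bond.

Before any number, here is what a forecaster expected from the structures alone. The forecaster reasoned that the bromine would push density toward the adjacent terminus C5. The forecaster reasoned that the aldehyde group would pull density away from C2. The forecaster judged that matching these two sites meant the para pairing, and that the meta pairing would cost some energy. The forecaster reasoned that in the endo geometry the carbonyl would interact with the developing ring and stabilise it. The forecaster expected that endo would beat exo within each pairing. The forecaster thought that the pairing would weigh first and the endo effect second.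

Barriers are counted from the separated molecules; unless something else is named they are given in electronic energy, in the gas phase, at ωB97M-V/def2-TZVP//B3LYP-D3(BJ)/def2-SVP. The blind forecast that the barriers would rise in the order the endo para path, the exo para path, the endo meta path and the exo meta path stays open: the calculation does not settle it: in rising order of the barrier in electronic energy above the separated molecules at ωB97M-V/def2-TZVP//B3LYP-D3(BJ)/def2-SVP in the gas phase: the endo meta path, 18.0 kcal/mol, and the endo para path, 18.4 kcal/mol, and the exo para path, 18.6 kcal/mol, and the exo meta path, 19.0 kcal/mol, about the same.

I settle the two endo paths now: the barrier in electronic energy above the separated molecules at ωB97M-V/def2-TZVP//B3LYP-D3(BJ)/def2-SVP in the gas phase of the endo para path and that of the endo meta path lie 0.4 kcal/mol apart, which counts as about the same. The endo meta path and the endo para path lie too close to name a winner. Within the meta pairing, the barrier in electronic energy above the separated molecules at ωB97M-V/def2-TZVP//B3LYP-D3(BJ)/def2-SVP in the gas phase of the endo meta path and that of the exo meta path lie 0.9 kcal/mol apart, which counts as about the same. Across the series I note a range of 0.9 kcal/mol between the lowest and the highest value of the barrier in electronic energy above the separated molecules at ωB97M-V/def2-TZVP//B3LYP-D3(BJ)/def2-SVP in the gas phase in the series.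

Now I go inside the transition states. The charges are IAO charges and the bond orders are of Wiberg's kind, in the IAO basis, at B3LYP-D3(BJ)/def2-SVP. The transition state is early in all four paths. I take the paths in my order. Here the two forming bonds have made 35% of their change in bond order on average at the transition state of the endo meta path. Next, the two forming bonds have made 35% of their change in bond order on average at the transition state of the exo para path. Then the two forming bonds have made 34% of their change in bond order on average at the transition state of the endo para path. And the two forming bonds have made 35% of their change in bond order on average at the transition state of the exo meta path.

Which forming bond has come further on each path? At the transition state of the endo meta path, C5-C6 is less advanced than C1-C2. C5-C2 is further along than C1-C6 at the transition state of the exo para path, and C5-C2 is further along than C1-C6 at the transition state of the endo para path. Now the four side by side: in rising order of the synchronicity at the transition state: the exo para path, 0.69, and the endo para path, 0.70, about the same; the endo meta path, 0.76, and the exo meta path, 0.80, about the same.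

I turn to the alkene carbons. I find a charge of -0.11 e on C2 at the transition state of the endo meta path beside a charge of -0.19 e on C6. Then I read a charge of -0.10 e on C2 at the transition state of the exo para path beside a charge of -0.22 e on C6. Next comes a charge of -0.10 e on C2 at the transition state of the endo para path beside a charge of -0.20 e on C6. I close this check with a charge of -0.10 e on C2 at the transition state of the exo meta path beside a charge of -0.20 e on C6.

What about the far side of each path? In rising order of the reaction energy in electronic energy between the separate, relaxed molecules of the two sides at ωB97M-V/def2-TZVP//B3LYP-D3(BJ)/def2-SVP in the gas phase: the endo meta path, -48.5 kcal/mol, and the exo meta path, -48.5 kcal/mol, and the exo para path, -48.4 kcal/mol, about the same; the endo para path, -47.1 kcal/mol. The gap between the two para products can only come from the conformers computed.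

The barriers have a second set of values, and I want those too. The calculation also gives a barrier of 11.1 kcal/mol in electronic energy above the separated molecules at B3LYP-D3(BJ)/def2-SVP in the gas phase on the endo meta path. Beside it stands a barrier of 11.1 kcal/mol in electronic energy above the separated molecules at B3LYP-D3(BJ)/def2-SVP in the gas phase on the exo para path. Next comes a barrier of 11.2 kcal/mol in electronic energy above the separated molecules at B3LYP-D3(BJ)/def2-SVP in the gas phase on the endo para path. For the remaining path I have a barrier of 11.9 kcal/mol in electronic energy above the separated molecules at B3LYP-D3(BJ)/def2-SVP in the gas phase on the exo meta path.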